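Which bonds have to be made and broken can be read from the drawn reaction, `CCC[C:8]([CH:1]=[CH2:2])=[CH2:3].FC(F)[CH:6]=[O:4]>>CCC[C:8]1=[CH:1][CH2:2][C@H:6](C(F)F)[O:4][CH2:3]1`. C2-C6 forms, joining the methylene end C2 of the diene to the aldehyde carbon C6. C3-O4 forms, joining the other methylene end, C3, to the oxygen O4. No bond breaks outright. C6-O4 drops to a single bond, C2-C1 drops to a single bond and C8-C3 drops to a single bond, while C1-C8 rises to a double bond. The product holds a six-membered ring of C8, C1, C2, C6, O4 and C3, with the propyl group on C8 and the difluoromethyl group on C6.

As drawn, from left to right, this step is a hetero-Diels-Alder reaction of a diene with a heterodienophile.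

Where do the structures come from? The saddle point and the minima on both sides were optimised at B3LYP-D3(BJ)/def2-SVP, and every other level here is a single point on those structures. At the saddle point the reacting atoms form a ring of six atoms, and its shape is endo, with the difluoromethyl group as the reference group. Three questions are open. How high is the barrier at the level of the geometry? What do the other levels give on the same structures? And how far does each of those barriers stand from the one at the level of the geometry?

For the energies, unless something else is named, an energy here is an electronic energy at B3LYP-D3(BJ)/def2-SVP in the gas phase and a barrier is counted from the separated molecules. The climb to the saddle point comes out as an 11.2 kcal/mol barrier above the separated molecules, in electronic energy at B3LYP-D3(BJ)/def2-SVP in the gas phase.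

What do the other levels give? Take one functional and then the other, one basis set and then the other. The single point with the hybrid functional that lacks the dispersion term carries an 18.9 kcal/mol barrier above the separated molecules, in electronic energy at B3LYP/6-31G(d)//B3LYP-D3(BJ)/def2-SVP in the gas phase. What of the same basis set under the other functional? Here the calculation finds a 13.8 kcal/mol barrier above the separated molecules, in electronic energy at M06-2X/6-31G(d)//B3LYP-D3(BJ)/def2-SVP in the gas phase. The remaining level keeps that functional and changes the basis set. Its single point carries a 16.7 kcal/mol barrier above the separated molecules, in electronic energy at M06-2X/6-311+G(d,p)//B3LYP-D3(BJ)/def2-SVP in the gas phase.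

What of the two ends of the step, the separated reactants and the product? The starting figure is a reaction energy of -35.6 kcal/mol between the separate, relaxed molecules of the two sides, in electronic energy at B3LYP-D3(BJ)/def2-SVP in the gas phase. The same three levels, in the same order, begin with a reaction energy of -30.0 kcal/mol between the separate, relaxed molecules of the two sides, in electronic energy at B3LYP/6-31G(d)//B3LYP-D3(BJ)/def2-SVP in the gas phase. Next stands a reaction energy of -42.0 kcal/mol between the separate, relaxed molecules of the two sides, in electronic energy at M06-2X/6-31G(d)//B3LYP-D3(BJ)/def2-SVP in the gas phase. The remaining single point holds a reaction energy of -37.2 kcal/mol between the separate, relaxed molecules of the two sides, in electronic energy at M06-2X/6-311+G(d,p)//B3LYP-D3(BJ)/def2-SVP in the gas phase.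

That leaves the third question, the shift of each barrier against the level of the geometry, taken in the same order. To begin with, from B3LYP-D3(BJ)/def2-SVP to B3LYP/6-31G(d)//B3LYP-D3(BJ)/def2-SVP the barrier, counted from the separated molecules, rises by 7.7 kcal/mol; both barriers are in electronic energy in the gas phase. Next, from B3LYP-D3(BJ)/def2-SVP to M06-2X/6-31G(d)//B3LYP-D3(BJ)/def2-SVP the barrier, counted from the separated molecules, rises by 2.6 kcal/mol; both barriers are in electronic energy in the gas phase. Finally, from B3LYP-D3(BJ)/def2-SVP to M06-2X/6-311+G(d,p)//B3LYP-D3(BJ)/def2-SVP the barrier, counted from the separated molecules, rises by 5.5 kcal/mol; both barriers are in electronic energy in the gas phase.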